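Bonds to make and break in `CCCc1cc[n:3][c:1]([N:9]=[N+:8]=[N-:5])c1>>CCCc1cc[n:3]2[c:1](c1)[n:9][n:8][n:5]2`: N3-N5 forms, and it is the one new bond. Nothing breaks outright. C1-N9 moves up in computed bond order and N8-N5 moves down.

Reading the drawing: the ring nitrogen N3 is bonded to C1, and C1 carries the azide chain N9, N8, N5. N5, the end of that chain, is the atom that bonds to N3. As drawn, the reactant has a formal plus on N8 and a formal minus on N5, and the product has no formal charges. The product `CCCc1ccn2nnnc2c1` has a five-membered ring fused to the six-membered ring, and the propyl group stays off the list of changing bonds.

As drawn, from left to right, this step is an azide-tetrazole ring closure.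

Open for these notes: how high is this step, and what exactly does "the barrier" refer to? One saddle point can carry several numbers, all correct, so I want to pin down which one I mean before quoting anything. Which kind of energy, which zero, which level, which medium?

Convention from here on: energies are given in electronic energy at ωB97M-V/def2-TZVP//B3LYP-D3(BJ)/def2-SVP in the gas phase, unless something else is named, and a barrier is counted from the reactant at its lowest located minimum. The closure needs a 19.9 kcal/mol barrier in electronic energy above the reactant at its lowest located minimum at ωB97M-V/def2-TZVP//B3LYP-D3(BJ)/def2-SVP in the gas phase.

What happens to that number when the geometries stay put and only the energy method changes? The barrier in electronic energy above the reactant at its lowest located minimum in the gas phase, always with the saddle point and the minima on both sides as optimised at B3LYP-D3(BJ)/def2-SVP, comes to 20.3 kcal/mol at B3LYP-D3(BJ)/def2-SVP, 23.3 kcal/mol at M06-2X/def2-TZVP, 19.7 kcal/mol at PBE0-D3(BJ)/def2-TZVP, 21.6 kcal/mol at ωB97X-D/def2-TZVP and 19.9 kcal/mol at ωB97M-V/def2-TZVP.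

Now each one against the level that produced the geometries. Set against B3LYP-D3(BJ)/def2-SVP, M06-2X/def2-TZVP//B3LYP-D3(BJ)/def2-SVP raises the barrier, counted from the reactant at its lowest located minimum, by 3.0 kcal/mol, both in electronic energy in the gas phase. Next, set against B3LYP-D3(BJ)/def2-SVP, PBE0-D3(BJ)/def2-TZVP//B3LYP-D3(BJ)/def2-SVP moves the barrier, counted from the reactant at its lowest located minimum, by 0.6 kcal/mol, which counts as about the same, both in electronic energy in the gas phase. And for the remaining comparison, set against B3LYP-D3(BJ)/def2-SVP, ωB97X-D/def2-TZVP//B3LYP-D3(BJ)/def2-SVP raises the barrier, counted from the reactant at its lowest located minimum, by 1.3 kcal/mol, both in electronic energy in the gas phase.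

The medium is the last thing to vary, with two solvents and two continuum models for each. Take the first solvent, one model at a time. Going from the gas phase to a conductor-like polarizable continuum model of acetonitrile at B3LYP-D3(BJ)/def2-SVP, in electronic energy, lowers the barrier, counted from the reactant at its lowest located minimum, by 1.5 kcal/mol. Going from the gas phase to the SMD (solvation model based on density) continuum model of acetonitrile at B3LYP-D3(BJ)/def2-SVP, in electronic energy, lowers the barrier, counted from the reactant at its lowest located minimum, by 2.3 kcal/mol.

Now the second solvent, with the same two kinds of model. Going from the gas phase to a conductor-like polarizable continuum model of toluene at B3LYP-D3(BJ)/def2-SVP, in electronic energy, moves the barrier, counted from the reactant at its lowest located minimum, by 0.8 kcal/mol, which counts as about the same. Going from the gas phase to the SMD (solvation model based on density) continuum model of toluene at B3LYP-D3(BJ)/def2-SVP, in electronic energy, lowers the barrier, counted from the reactant at its lowest located minimum, by 1.4 kcal/mol.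

Where does the step end, counted between its two minima? The closure shows a reaction energy in electronic energy between the minima at the two ends of the path at B3LYP-D3(BJ)/def2-SVP in the gas phase that comes to 1.0 kcal/mol. The closure has a reaction energy in electronic energy between the minima at the two ends of the path at ωB97M-V/def2-TZVP//B3LYP-D3(BJ)/def2-SVP in the gas phase that comes to -4.7 kcal/mol.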